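How high is the barrier of this step, and where does the step finish? Here is the reaction as drawn: `C[C@H](N)C(=O)NN(C[CH:2]=[CH2:7])C(=O)N1CCC[C@H]1C(=O)NC(c1ccccc1)c1ccccc1.Fc1ccc([C:3]#[N+:1][O-:9])cc1>>C[C@H](N)C(=O)NN(C[C@@H:2]1[CH2:7][C:3](c2ccc(F)cc2)=[N:1][O:9]1)C(=O)N1CCC[C@H]1C(=O)NC(c1ccccc1)c1ccccc1`. As drawn, the step is a cycloaddition of a nitrile oxide to a terminal alkene.

Begin with what you can read off the drawing. On the left you have two molecules. In the substrate, C2 and C7 share a double bond. C7 is the methylene end and carries only hydrogens, while C2 carries one hydrogen and a methylene group joined to a nitrogen. In the fluorophenyl nitrile oxide, C3 bears the fluorinated ring and is triply bonded to N1, which carries a formal positive charge. N1 is singly bonded to O9, which carries a formal negative charge.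

What has to change? C7-C3 forms, and C2-O9 forms. C7-C2 falls to a single bond. C3-N1 is drawn as a double bond in the product. Look at the right-hand side and you find a new five-membered ring.

That leaves you with three questions. How far has each bond changed at the saddle point? Which way has charge gone between the partners? And what is the energy cost? The source of both energies and geometries is the neural network potential OrbMol v2. The potential was built to copy ωB97M-V/def2-TZVPD. Geometries and energies both include a correction from a small network trained on similar steps at the potential's target DFT level.

A word on terms comes next: charges and Wiberg bond orders were computed with GFN2-xTB. Take the geometry of the transition state, and you find lengths of 2.18 Å for C7-C3 and 2.32 Å for C2-O9 in the transition structure. Lay the finished ring beside that: it has C7-C3 measuring 1.51 Å at the path's product end and C2-O9 measuring 1.45 Å at the path's product end.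

How far have the new bonds formed? The saddle point shows C7-C3 with a bond order of 0.26 in the transition structure and C2-O9 with a bond order of 0.17. And the bonds that the reactants bring? There you see C7-C2 with a bond order of 1.69 in the transition structure, C3-N1 with a bond order of 2.07 and N1-O9 with a bond order of 1.35.

Which way has the charge gone? The substrate has given up electron density at the saddle point, and the fluorophenyl nitrile oxide has taken up electron density at the transition state.

Now for the energies. Note that barriers count from the partners' complex, in gas-phase electronic energy. How high is the climb, then? The calculation gives this step a 17.1 kcal/mol barrier. And where does the step finish? For the new ring, you read an energy change of -47.6 kcal/mol, from start to end of the path. The barrier counts from one conformer and arrangement of the partners, and a lower one may exist. The drawing leaves out a hydrogen bond from a hydrogen on nitrogen of the substrate to O9, present at the start and at the saddle point.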